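`c1(F)sc(nc1)NS(=O)(c1cc(c([O:6][c:7]2ccc(C(F)(F)F)[cH:5][c:8]2-[c:2]2[n:3](nc[cH:1]2)[CH3:10])cc1)C#N)=O`
`O(C(F)(F)F)[c:18]1ccc([cH:13][c:15]1-[c:16]1[cH:12]c2N(C(=O)CC(C)(C)c2c[c:17]1[CH3:11])CC)C#CC(=O)O`

Start with the rings of the first compound. A benzene ring carries a nitrile and a sulfonamide, the sulfonamide nitrogen holds a fluorothiazole, and the ring links through the ether oxygen O6 to a second benzene ring, which has a trifluoromethyl group and joins by the single bond C2-C8 to a pyrazole: `c1(F)sc(nc1)NS(=O)(c1cc(c([O:6][c:7]2ccc(C(F)(F)F)[cH:5][c:8]2-[c:2]2[n:3](nc[cH:1]2)[CH3:10])cc1)C#N)=O`, case A.

The second compound is built differently. A benzene ring is fused to a lactam ring with an ethyl group on the ring nitrogen and a pair of methyl groups on one ring carbon, and that benzene ring joins by the single bond C16-C15 to another benzene ring, which carries an alkyne ending in a carboxylic acid and also a trifluoromethoxy group: `O(C(F)(F)F)[c:18]1ccc([cH:13][c:15]1-[c:16]1[cH:12]c2N(C(=O)CC(C)(C)c2c[c:17]1[CH3:11])CC)C#CC(=O)O`, case B.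

OrbMol v2 (a neural network potential) yielded the energies and coordinates. Each compound has one join between aromatic rings that concerns us here, and everything else rides along. The step, each time, is the passage of two linked aromatic rings through one plane. Side by side, the joins carry the same kinds of neighbour: a methyl group on one ring, an ether oxygen on the other, and a hydrogen at the remaining position of each ring. The differences lie in the rings themselves. Case A joins a pyrazole to a benzene ring, with its methyl group on a ring nitrogen, and its ether oxygen leads on to the nitrile-bearing benzene ring. Case B joins benzene to benzene, with its methyl group on a ring carbon, and its ether oxygen carries a trifluoromethyl group.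

Take the pyrazole compound first, neighbour by neighbour. Next to the axis of case A, N3 bears a methyl group, C1 bears a hydrogen, C7 bears an ether oxygen and C5 bears a hydrogen. In the flat form of case A N3 lines up with C5, and C1 with C7. Those pairings name the edges to watch as the rings swing through. The twist about C2-C8 of case A moves from about 55° through 2° in the transition state to about 60°. The torsion N3-C2-C8-C7 of case A measures 180° at the saddle. At the saddle point, where N3 of case A meets C5, H10···H5 is down to 2.04 Å. On the edge where C1 of case A faces C7, the closest contact at the transition state is H1···O6 at 2.21 Å. The join itself and the angle beside it are worth a glance too. C2-C8 of case A moves from 1.47 Å through 1.48 Å at the transition state to 1.47 Å. The angle C2-C8-C5 of case A moves from 121° through 123° in the transition structure to 121°.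

The measure is gas-phase electronic energy, from the starting form. The turn takes a climb of 6.1 kcal/mol to the saddle point for case A. One starting conformer of each molecule was followed. The end of case A lies 1.3 kcal/mol above the start, which leaves a barrier of 4.8 kcal/mol for the way back of case A. The potential was fitted to ωB97M-V with def2-TZVPD.

Now the compound with benzene on both sides of the join. Around C16-C15 of case B, C18 bears an ether oxygen, C13 bears a hydrogen, C17 bears a methyl group and C12 bears a hydrogen. At the saddle point C17 of case B faces C13 and C12 faces C18. The same kinds of edge come up for inspection, with the methyl group on a ring carbon this time. The angle between the two ring planes of case B is about 60° in the first minimum, 3° in the transition structure and about 70° in the second minimum. Where C17 of case B passes C13, the nearest approach is H11···H13 at 1.89 Å. Crossing the plane costs a barrier of 13.3 kcal/mol for case B. Each molecule has one computed saddle point here, and others may exist. The end of case B lies at 0.6 kcal/mol against the start, which counts as level.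

Case A passes over a barrier 7.2 kcal/mol lower than that of case B. The rings at each join and the groups further out are unlike, from the sulfonamide arm of case A to the lactam of case B. These are different molecules, so a gap in barrier need not come from the axis alone.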